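Start with the bonds you have to make and break, named by their labels, and read them off this reaction: `CC(C)=[C:4](O)[O:1][CH:5]=[CH2:6]>>CC(C)=[C:4](O)[CH2:6][CH:5]=[O:1]`. This step is classed by the bonds that change in it: a carbon-carbon bond forms, a carbon-oxygen bond breaks, a carbon-oxygen single bond becomes a double bond and a carbon-carbon double bond becomes a single bond; the other members are steps that start from one molecule, taken from a public data set and computed anew, that share this pattern. In the steps of one class the same bonds change and the same ones share an atom; the members have at most 10 non-hydrogen atoms.

What are you looking at on the left? It is one open-chain molecule in which the oxygen O1 links C4 to C5. C4 carries a hydroxyl group and a double bond to a carbon with two methyl groups. C5 bears one hydrogen and a double bond to C6, and C6 is a methylene end. Which atoms react? Four of them: C4, O1, C5 and C6. The new bond C4-C6 forms between the hydroxyl-bearing carbon and the methylene end, and C4-O1 breaks. What happens at C5? C5-O1 rises to a double bond and C5-C6 drops to a single bond. At the saddle point these reacting atoms form a ring of four atoms. And what do you get on the right? You get an aldehyde: C4 now holds C6 in place of O1, C5 is the aldehyde carbon with O1 as its carbonyl oxygen, and C6 is a methylene link between them.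

On geometries from B3LYP-D3(BJ)/def2-SVP throughout: electronic energies in the gas phase, with barriers from the minimum at the reactant end of the path. Between M06-2X/def2-TZVP and ωB97M-V/def2-TZVP this step's barrier moves by -4.0 kcal/mol: from 76.0 kcal/mol to 72.0 kcal/mol. That move has a median of -3.0 kcal/mol in its class (82 steps computed alike) and runs from -3.8 kcal/mol to -1.1 kcal/mol in eight of ten: this step lies under the lower end of that span. What carries over to a next step computed alike is the barrier at M06-2X/def2-TZVP plus the class's median, with an allowance of 1.9 kcal/mol, as an estimate of the barrier at ωB97M-V/def2-TZVP: of the steps counted, eight of ten or more bear that out. If nothing is added, this step's barrier at M06-2X/def2-TZVP is 4.0 kcal/mol off the one at ωB97M-V/def2-TZVP; adding the median gives 73.0 kcal/mol and leaves 1.0 kcal/mol: within the allowance; that allowance is the span's longer side from the median: a step can lie beyond the end nearer the median and within the allowance. The 82 steps counted include this step.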